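`O=[C:3]=[CH:7]Cl.C1CC1[CH:5]=[O:2]`

Look first at what sits on the reacting atoms. C7 carries a chlorine and a hydrogen and is double-bonded to C3, the central carbon of the ketene, whose other double bond goes to an oxygen. C5 is the aldehyde carbon: it carries a hydrogen and a cyclopropyl ring and is double-bonded to O2. Written out, the reaction is `O=[C:3]=[CH:7]Cl.C1CC1[CH:5]=[O:2]>>O=[C:3]1[C@@H:7](Cl)[C@H:5](C2CC2)[O:2]1`. The step drawn here, read from left to right, is a [2+2] cycloaddition of a ketene with a carbonyl compound to a beta-lactone.

What must change? C7-C5 and C3-O2 are new bonds, C7-C3 drops to a single bond, and C5-O2 drops to a single bond. The drawn product has a four-membered ring.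

One term for the way ahead: the enthalpy of activation is the barrier corrected for zero-point energy and for the thermal energy that the molecules hold at the given temperature.

What would you forecast from these structures alone? The forecaster reasoned that the chlorine on C7 should make the ketene more electrophilic and lower the climb somewhat. It expected mild help from the cyclopropyl group on C5 as well. The forecaster judged that an uncatalysed addition would still demand activation, and that the four-membered ring would eat into the gain. The forecaster expected a clearly downhill reaction because two strong sigma bonds should replace weaker pi bonds, tempered by that ring.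

Now the convention for the numbers. The level is ωB97M-V/def2-TZVP//B3LYP-D3(BJ)/def2-SVP in the gas phase and the energies are given in electronic energy, unless something else is named; a barrier is counted from the separated molecules.

How high is the saddle point? The calculation gives a barrier in electronic energy above the separated molecules at ωB97M-V/def2-TZVP//B3LYP-D3(BJ)/def2-SVP in the gas phase that comes to 15.9 kcal/mol. The blind forecast of 29.0 kcal/mol for the barrier in electronic energy above the separated molecules at ωB97M-V/def2-TZVP//B3LYP-D3(BJ)/def2-SVP in the gas phase was 13.1 kcal/mol too high.

That is the bottom of a ladder, and you can climb it one kind of energy at a time. The next rung is a barrier in electronic energy with zero-point energy above the separated molecules at ωB97M-V/def2-TZVP//B3LYP-D3(BJ)/def2-SVP in the gas phase that comes to 17.6 kcal/mol.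

One rung on, the calculation arrives at a barrier in enthalpy above the separated molecules at ωB97M-V/def2-TZVP//B3LYP-D3(BJ)/def2-SVP in the gas phase that comes to 16.8 kcal/mol.

What stands on the rung above? You find a barrier in free energy (harmonic, 1 atm) above the separated molecules at ωB97M-V/def2-TZVP//B3LYP-D3(BJ)/def2-SVP in the gas phase that comes to 30.0 kcal/mol.

Now the treatment of the low modes. That step brings a barrier in free energy (low modes after Grimme, 1 atm) above the separated molecules at ωB97M-V/def2-TZVP//B3LYP-D3(BJ)/def2-SVP in the gas phase that comes to 30.5 kcal/mol.

Last comes the standard state. Here you meet a barrier in free energy (low modes after Grimme, 1 M) above the separated molecules at ωB97M-V/def2-TZVP//B3LYP-D3(BJ)/def2-SVP in the gas phase that comes to 28.6 kcal/mol. Its counterpart is a barrier in free energy (harmonic, 1 M) above the separated molecules at ωB97M-V/def2-TZVP//B3LYP-D3(BJ)/def2-SVP in the gas phase that comes to 28.1 kcal/mol.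

From where do you count? Take the second starting point and the calculation has a barrier in electronic energy above the complex of the two partners at ωB97M-V/def2-TZVP//B3LYP-D3(BJ)/def2-SVP in the gas phase that comes to 21.6 kcal/mol. The same starting point carries a barrier in free energy (low modes after Grimme, 1 atm) above the complex of the two partners at ωB97M-V/def2-TZVP//B3LYP-D3(BJ)/def2-SVP in the gas phase that comes to 24.1 kcal/mol.

Where does the step lead? The path ends at the product, with a reaction energy of -30.1 kcal/mol in electronic energy between the minima at the two ends of the path at ωB97M-V/def2-TZVP//B3LYP-D3(BJ)/def2-SVP in the gas phase. The same two minima also carry a reaction energy of -26.9 kcal/mol in electronic energy between the minima at the two ends of the path at B3LYP-D3(BJ)/def2-SVP in the gas phase. The other way to count it is a reaction energy of -35.8 kcal/mol in electronic energy between the separate, relaxed molecules of the two sides at ωB97M-V/def2-TZVP//B3LYP-D3(BJ)/def2-SVP in the gas phase. The blind forecast of -24.0 kcal/mol for the reaction energy in electronic energy between the separate, relaxed molecules of the two sides at ωB97M-V/def2-TZVP//B3LYP-D3(BJ)/def2-SVP in the gas phase was 11.8 kcal/mol too high.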